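Could you walk me through this reaction, from one end of the path to the other?

Gladly, and we begin at the reactant end, with the structures in front of us. The reaction as drawn is `O=C1CC[N+:8](=[CH2:4])[N-:7]1.C[C:6](C=O)=[CH2:9]>>C[C@:6]1(C=O)[N:7]2C(=O)CC[N:8]2[CH2:4][CH2:9]1`. Take the left-hand molecule, `[CH2:4]=[N+:8]1CCC(=O)[N-:7]1`, slowly. It is a five-membered ring with a carbonyl group in it. N7 carries the formal negative charge and stands in the ring next to the carbonyl carbon. Its ring neighbour N8 carries the formal positive charge and holds the methylene carbon C4 by a double bond. Two further methylene carbons link N8 to the carbonyl carbon and complete the ring. The other molecule, `[CH2:9]=[C:6](C)C=O`, has a double bond between C6 and the methylene carbon C9, and C6 also bears a methyl group and a formyl group.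

The step drawn here, read from left to right, is a 1,3-dipolar cycloaddition of an azomethine imine to an alkene.

Now compare the right-hand side, `C[C@@:6]1(C=O)[CH2:9][CH2:4][N:8]2CCC(=O)[N:7]21`. Two new bonds form there, C4-C9 and N7-C6. C4-N8 drops to a single bond. C9-C6 drops to a single bond as well. C6 now bears the methyl group, the formyl group, N7 and C9. The product holds two five-membered rings that share the nitrogen-nitrogen bond. The ring carbonyl group and the formyl group are drawn alike on both sides.

We need two conventions for what comes next. Here the level is B3LYP-D3(BJ)/def2-SVP in the gas phase, energies are told in electronic energy and a barrier is measured from the complex of the two partners, save where something else is named. The charges are IAO charges and the bond orders are of Wiberg's kind, in the IAO basis.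

The path has a single stage. The transition state on it has the exo shape, with the formyl group's C=O s-cis to the reacting C9-C6 double bond.

Where does the transition state lie? The transition state is reached at 36% of the stretch of the path in which the bonds change. How far have the bond changes come there? Judged by how far the bond changes have come at the transition state, 32% on average (under 40% early, over 60% late), the transition state is early; the per cent of the stretch says where it lies on the way, which is another measure. And how high does the transition state stand? The calculation gives an 11.1 kcal/mol barrier above the complex of the two partners, in electronic energy at B3LYP-D3(BJ)/def2-SVP in the gas phase. Beside it stands a 15.2 kcal/mol barrier above the complex of the two partners, in electronic energy at ωB97M-V/def2-TZVP//B3LYP-D3(BJ)/def2-SVP in the gas phase.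

Which of the two new bonds has come further at the transition state? At the transition state, C4-C9 is further along than N7-C6. And do the two change together or one after the other? Along the path N7-C6 lags behind C4-C9. C4-C9 reaches half of its change at 39% of the stretch of the path in which the bonds change, and N7-C6 reaches half of its change at 69% of that stretch.

Now return to C4-C9 and N7-C6 and read their lengths. The point at 49% of the stretch of the path in which the bonds change has an electronic energy at B3LYP-D3(BJ)/def2-SVP in the gas phase of 7.3 kcal/mol above the complex of the two partners, with 1.80 Å for C4-C9 (bond order 0.73), 2.39 Å for N7-C6 (0.29). Stay with the same pair, C4-C9 and N7-C6, for one more look. The point at 100% of that stretch has an energy of -17.9 kcal/mol, with 1.54 Å for C4-C9 (bond order 0.99), 1.58 Å for N7-C6 (0.87). From the point at 100% of that stretch the energy has 10.7 kcal/mol yet to fall to the minimum at the product end of the path. The calculation finds a reaction energy that comes to -28.6 kcal/mol between the minima at the two ends of the path, in electronic energy at B3LYP-D3(BJ)/def2-SVP in the gas phase.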